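For `C[C@@H:2]1[CH2:8][C:7](=O)[O:3]1>>C[CH:2]=[CH2:8].O=[C:7]=[O:3]`, how far along its path does the saddle point lie, and does this step go with the other steps of its class?

Let us begin at the reactant end of the path, before any bond has started to change. There you have one molecule, `C[C@@H:2]1[CH2:8][C:7](=O)[O:3]1`, and at the other end of the path you have two, `C[CH:2]=[CH2:8]` and `O=[C:7]=[O:3]`. As drawn, from left to right, this step is a loss of carbon dioxide from a beta-lactone ([2+2] cycloreversion to an alkene).

Now read the reactant atom by atom. It holds a four-membered ring of three carbons and one oxygen. Going round it you meet C2, then C8, then C7, then O3, and O3 closes back onto C2. C2 carries a methyl group and one hydrogen, and it is the one stereocentre of the molecule. C8 is a methylene group and bears no substituent. C7 is a carbonyl carbon: besides its ring bonds to C8 and O3, it has a doubly bonded oxygen outside the ring, and that oxygen stays on C7 all the way. O3 is the ring oxygen, singly bonded to C2 and to C7, so C7 and O3 make up the ester link of the lactone.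

Next, what has to change. Two ring bonds break: C8-C7 breaks, and C2-O3 breaks. These two share no atom. As drawn, C8-C7 joins the methylene carbon to the carbonyl carbon, while C2-O3 joins the methyl-bearing carbon to the ring oxygen. The other two ring bonds stay in place, and each of them changes its order: C8-C2 rises to a double bond, and O3-C7 rises to a double bond. No bond forms between atoms that were apart in the reactant.

That splits the ring into two pieces. C2 and C8 leave as the alkene, with the methyl group on C2 and C8 as its methylene end, and C2 is a stereocentre no longer. C7 leaves with O3 and the outer oxygen as carbon dioxide, doubly bonded to both oxygens.

Between these two ends the path passes over a saddle point, and it has been followed from there down to both sides. How high is that point, and how far have the two breaking bonds come when the path reaches it?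

Counted from the minimum at the reactant end of the path, the energies are electronic, at B3LYP-D3(BJ)/def2-SVP in the gas phase; how far a bond has come is measured by the share made of its change in Wiberg bond order from end to end of the path. The step has a barrier of 37.1 kcal/mol and a reaction energy of -11.2 kcal/mol. The saddle point in numbers: C8-C7 1.80 Å (bond order 0.55) and C2-O3 2.14 Å (bond order 0.21). At the saddle point the two breaking bonds have come 60% of their way on the mean; its class, 142 steps computed alike, has a median of 59%, with eight of ten from 57% to 60%: this step lies at the upper edge of that span, within a point of its end. These steps split at their median reaction energy, -14.7 kcal/mol: the more downhill half has its saddle points at a median of 59%, the other half at 59%: within a point of each other: in this class the two halves do not part; this step is of the less downhill half. Taken class by class, 87 classes computed alike: the classes' saddle points lie at a median of 27% in the third with the most downhill median reaction energies (-107.9 kcal/mol to -31.5 kcal/mol), 39% in the middle third, 51% in the third at the uphill end (-9.5 kcal/mol to +39.7 kcal/mol); this step's class, at -14.7 kcal/mol, belongs to the middle third; for related steps textbooks know this direction, the more downhill the earlier the saddle point, as the Hammond postulate. Of every 100 steps of this step's class 0 have the bond in C8-C7's place further along at the saddle point, 98 the one in C2-O3's place, and in 2 the two are level or no call can be made; in this step C2-O3 is the further along. Eight of ten or more of the steps of this step's class keep within 2 points of its median; allow for as much on a next step of the class.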